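Student: For `C/[CH:7]=[C:5](/C)N.C[C:9](=O)[NH2:4]>>C[C:9](=O)[C:5](C)(N)[CH:7](C)[NH2:4]`, how high is the barrier, and how much does that number depend on the level of theory?

Tutor: Let us begin with the bonds. C9-C5 forms, N4-C7 forms, C9-N4 breaks, and C5-C7 drops to a single bond. Now read both sides of the arrow with those labels in hand. On the left, C9 carries a methyl group, the carbonyl oxygen and N4, while C5 carries a methyl group and an amino group and is double-bonded to C7, which carries a methyl group of its own. On the right, C9 keeps its methyl group and its oxygen but is joined to C5, and N4 is joined to C7. C9 and N4 have parted, and each has gone to one end of the former double bond. At the saddle point, the reacting atoms C9, N4, C7 and C5 form a ring of four atoms.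

That saddle point and the minima on both sides were optimised at B3LYP-D3(BJ)/def2-SVP. The levels M06-2X/def2-TZVP and ωB97M-V/def2-TZVP are single points on those geometries. Two questions are open. What does going to each of these two levels do to the barrier? And how high is the barrier at each of the three levels?

A word on convention: what follows is electronic energy at B3LYP-D3(BJ)/def2-SVP in the gas phase wherever nothing else is named, with each barrier counted from the separated molecules. Let us take the shifts before the barriers. In electronic energy in the gas phase, the change from B3LYP-D3(BJ)/def2-SVP to M06-2X/def2-TZVP//B3LYP-D3(BJ)/def2-SVP raises the barrier, counted from the separated molecules, by 5.2 kcal/mol. For the other single-point level, in electronic energy in the gas phase, the change from B3LYP-D3(BJ)/def2-SVP to ωB97M-V/def2-TZVP//B3LYP-D3(BJ)/def2-SVP raises the barrier, counted from the separated molecules, by 4.0 kcal/mol. As for the height of the saddle point itself, the calculation has it that on the geometries optimised at B3LYP-D3(BJ)/def2-SVP, the saddle point's and those of the minima on both sides, the barrier in electronic energy above the separated molecules in the gas phase comes to 54.0 kcal/mol at B3LYP-D3(BJ)/def2-SVP, 59.2 kcal/mol at M06-2X/def2-TZVP and 57.9 kcal/mol at ωB97M-V/def2-TZVP.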